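How far does a computed barrier differ from one level of theory to another, for one and the same saddle point?

Let us begin with the drawing: `CC(C)(C)[C@@H:4]([CH2:7][SiH2:1]C)[F:9]>>C[SiH2:1][F:9].CC(C)(C)[CH:4]=[CH2:7]`. C4 carries the fluorine F9, a hydrogen and a tert-butyl group, and it is joined to the methylene carbon C7. C7 in turn is bonded to the silicon Si1, which carries a methyl group and two hydrogens. The fluorine and the silicon stand on neighbouring carbons.

Now compare the two sides. On the right F9 is bonded to Si1, so Si1-F9 forms. Si1-C7 breaks, C4-F9 breaks, and C7-C4 rises to a double bond in the product that keeps the tert-butyl group. As drawn, from left to right, this step is a four-centre beta-elimination of a 2-substituted ethylsilane.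

The saddle point of this step and the minima on both sides were optimised at B3LYP-D3(BJ)/def2-SVP in gas phase, and every other level is a single point on those geometries. Three questions stay open. What does going to each other level do to the barrier? How high is the barrier at each level? What becomes of the reaction energy?

Energies are given in electronic energy at B3LYP-D3(BJ)/def2-SVP in the gas phase and a barrier is counted from the reactant at its lowest located minimum, unless something else is named.

We take the shifts before the barriers themselves, one functional after another, and within a functional one basis set after another. The opening case keeps the basis set of the geometry's own level: in electronic energy in the gas phase, the change from B3LYP-D3(BJ)/def2-SVP to B3LYP/def2-SVP//B3LYP-D3(BJ)/def2-SVP raises the barrier, counted from the reactant at its lowest located minimum, by 1.5 kcal/mol. The next case keeps the functional and changes the basis set: in electronic energy in the gas phase, the change from B3LYP-D3(BJ)/def2-SVP to B3LYP-D3(BJ)/6-31G(d)//B3LYP-D3(BJ)/def2-SVP lowers the barrier, counted from the reactant at its lowest located minimum, by 1.6 kcal/mol. Now a second functional enters: in electronic energy in the gas phase, the change from B3LYP-D3(BJ)/def2-SVP to M06-2X/6-311+G(d,p)//B3LYP-D3(BJ)/def2-SVP raises the barrier, counted from the reactant at its lowest located minimum, by 2.8 kcal/mol. Its other basis set comes next: in electronic energy in the gas phase, the change from B3LYP-D3(BJ)/def2-SVP to M06-2X/6-31G(d)//B3LYP-D3(BJ)/def2-SVP raises the barrier, counted from the reactant at its lowest located minimum, by 3.6 kcal/mol. The row closes with one more level: in electronic energy in the gas phase, the change from B3LYP-D3(BJ)/def2-SVP to ωB97M-V/def2-TZVP//B3LYP-D3(BJ)/def2-SVP lowers the barrier, counted from the reactant at its lowest located minimum, by 2.2 kcal/mol.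

With the shifts in hand, the barriers themselves can stand in the same row: one set of structures, the saddle point and the minima on both sides as optimised at B3LYP-D3(BJ)/def2-SVP, gives a barrier in electronic energy above the reactant at its lowest located minimum in the gas phase of 33.9 kcal/mol at B3LYP-D3(BJ)/def2-SVP, 35.4 kcal/mol at B3LYP/def2-SVP, 32.3 kcal/mol at B3LYP-D3(BJ)/6-31G(d), 36.7 kcal/mol at M06-2X/6-311+G(d,p), 37.5 kcal/mol at M06-2X/6-31G(d) and 31.7 kcal/mol at ωB97M-V/def2-TZVP.

Now the two sides of the reaction, taken as separate molecules. For the geometry's own level the calculation arrives at a reaction energy that comes to -7.7 kcal/mol in electronic energy between the separate, relaxed molecules of the two sides at B3LYP-D3(BJ)/def2-SVP in the gas phase. The row continues with a reaction energy that comes to -13.0 kcal/mol in electronic energy between the separate, relaxed molecules of the two sides at B3LYP/def2-SVP//B3LYP-D3(BJ)/def2-SVP in the gas phase. Next stands a reaction energy that comes to -9.6 kcal/mol in electronic energy between the separate, relaxed molecules of the two sides at B3LYP-D3(BJ)/6-31G(d)//B3LYP-D3(BJ)/def2-SVP in the gas phase. The second functional brings a reaction energy that comes to -9.4 kcal/mol in electronic energy between the separate, relaxed molecules of the two sides at M06-2X/6-311+G(d,p)//B3LYP-D3(BJ)/def2-SVP in the gas phase. Its other basis set brings a reaction energy that comes to -7.9 kcal/mol in electronic energy between the separate, relaxed molecules of the two sides at M06-2X/6-31G(d)//B3LYP-D3(BJ)/def2-SVP in the gas phase. The row closes with a reaction energy that comes to -13.8 kcal/mol in electronic energy between the separate, relaxed molecules of the two sides at ωB97M-V/def2-TZVP//B3LYP-D3(BJ)/def2-SVP in the gas phase.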